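`C[N:8]=[N+:1]=[N-:2].CN(C)C(=O)[C:9](C)=[CH2:5]`

Question: how high is the barrier of this step at each level of theory applied to one set of structures, and how far does each single point stand from the level that produced those structures?

The ring in which the bonds change has five atoms at the saddle point, N8, N1, N2, C9 and C5, and it belongs to this reaction: `C[N:8]=[N+:1]=[N-:2].CN(C)C(=O)[C:9](C)=[CH2:5]>>CN(C)C(=O)[C@@:9]1(C)[N:2]=[N:1][N:8](C)[CH2:5]1`. As drawn, from left to right, this step is a 1,3-dipolar cycloaddition of an azide to an alkene. The azide carries its methyl group on N8, and N2 is its terminal nitrogen. In the alkene, C5 is the methylene end, while C9 bears a methyl group and the dimethylamide group. Two bonds form, N8-C5 and N2-C9. C5-C9 drops to a single bond. N8-N1 drops to a single bond.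

The saddle point and the minima on both sides were optimised at B3LYP-D3(BJ)/def2-SVP in gas phase, and every other level named here is a single point on those structures. How high is the barrier for the structures as optimised, and what do the single points give? Unless something else is named, an energy here is an electronic energy at B3LYP-D3(BJ)/def2-SVP in the gas phase and a barrier is counted from the separated molecules. The calculation gives a barrier of 13.9 kcal/mol at B3LYP-D3(BJ)/def2-SVP in the gas phase, in electronic energy, above the separated molecules. The first single point yields a barrier of 18.3 kcal/mol at M06-2X/6-311+G(d,p)//B3LYP-D3(BJ)/def2-SVP in the gas phase, in electronic energy, above the separated molecules. Its partner, with the same method and another basis set, yields a barrier of 21.8 kcal/mol at M06-2X/def2-TZVP//B3LYP-D3(BJ)/def2-SVP in the gas phase, in electronic energy, above the separated molecules. A second pair opens with a barrier of 19.4 kcal/mol at ωB97X-D/6-311+G(d,p)//B3LYP-D3(BJ)/def2-SVP in the gas phase, in electronic energy, above the separated molecules. Its other member yields a barrier of 17.9 kcal/mol at ωB97X-D/def2-SVP//B3LYP-D3(BJ)/def2-SVP in the gas phase, in electronic energy, above the separated molecules. The last single point yields a barrier of 17.6 kcal/mol at PBE0-D3(BJ)/def2-TZVP//B3LYP-D3(BJ)/def2-SVP in the gas phase, in electronic energy, above the separated molecules.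

Now the energy of the whole step, in the same order. For the structures as optimised, the calculation has a -30.7 kcal/mol reaction energy at B3LYP-D3(BJ)/def2-SVP in the gas phase, in electronic energy, between the separate, relaxed molecules of the two sides. The first pair of single points has a -33.7 kcal/mol reaction energy at M06-2X/6-311+G(d,p)//B3LYP-D3(BJ)/def2-SVP in the gas phase, in electronic energy, between the separate, relaxed molecules of the two sides and a -29.4 kcal/mol reaction energy at M06-2X/def2-TZVP//B3LYP-D3(BJ)/def2-SVP in the gas phase, in electronic energy, between the separate, relaxed molecules of the two sides. The second pair has a -33.3 kcal/mol reaction energy at ωB97X-D/6-311+G(d,p)//B3LYP-D3(BJ)/def2-SVP in the gas phase, in electronic energy, between the separate, relaxed molecules of the two sides and a -37.3 kcal/mol reaction energy at ωB97X-D/def2-SVP//B3LYP-D3(BJ)/def2-SVP in the gas phase, in electronic energy, between the separate, relaxed molecules of the two sides. The last single point has a -32.3 kcal/mol reaction energy at PBE0-D3(BJ)/def2-TZVP//B3LYP-D3(BJ)/def2-SVP in the gas phase, in electronic energy, between the separate, relaxed molecules of the two sides.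

What remains is the second half of the question, how far each barrier stands from that of the optimised structures. For the first single point, going from B3LYP-D3(BJ)/def2-SVP to M06-2X/6-311+G(d,p)//B3LYP-D3(BJ)/def2-SVP, in electronic energy in the gas phase, raises the barrier, counted from the separated molecules, by 4.4 kcal/mol. For its partner, going from B3LYP-D3(BJ)/def2-SVP to M06-2X/def2-TZVP//B3LYP-D3(BJ)/def2-SVP, in electronic energy in the gas phase, raises the barrier, counted from the separated molecules, by 7.9 kcal/mol. In the second pair, going from B3LYP-D3(BJ)/def2-SVP to ωB97X-D/6-311+G(d,p)//B3LYP-D3(BJ)/def2-SVP, in electronic energy in the gas phase, raises the barrier, counted from the separated molecules, by 5.5 kcal/mol. For the other member of that pair, going from B3LYP-D3(BJ)/def2-SVP to ωB97X-D/def2-SVP//B3LYP-D3(BJ)/def2-SVP, in electronic energy in the gas phase, raises the barrier, counted from the separated molecules, by 4.0 kcal/mol. Finally, going from B3LYP-D3(BJ)/def2-SVP to PBE0-D3(BJ)/def2-TZVP//B3LYP-D3(BJ)/def2-SVP, in electronic energy in the gas phase, raises the barrier, counted from the separated molecules, by 3.7 kcal/mol.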